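The bonds to be made and broken are read from the labelled reaction `C[C:1](=[CH2:7])[CH-:9][N+:3](c1ccc(C#N)cc1)=[CH2:6]>>C[C:1]1=[CH:9][N:3](c2ccc(C#N)cc2)[CH2:6][CH2:7]1`. C6-C7 is the new bond, and no bond is marked as breaking outright. N3-C6 drops to a single bond, C1-C7 drops to a single bond, and C9-C1 rises to a double bond. Along the chain, C7, C1, C9, N3 and C6 stand as five atoms in a row, and the new bond joins its two ends. The product therefore holds a five-membered ring of C1, C9, N3, C6 and C7. The methyl group stays on C1, and N3 keeps its phenyl ring with the cyano group para to nitrogen. The negative formal charge on C9 and the positive one on N3 are gone from the product as drawn.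

The step drawn here, read from left to right, is a 1,5-electrocyclisation of a C-vinyl azomethine ylide.

The saddle point and the minima on both sides were optimised at B3LYP-D3(BJ)/def2-SVP; every other level here is a single point on those structures. How high is the barrier to closing C6-C7, and how far does the number differ from one level to the next? What does the reaction energy come to at each level?

The setting, unless another is named: electronic energy, B3LYP-D3(BJ)/def2-SVP, the gas phase; a barrier is measured from the reactant at its lowest located minimum.

The shifts come before the barriers. For this case, set against B3LYP-D3(BJ)/def2-SVP, ωB97M-V/def2-TZVP//B3LYP-D3(BJ)/def2-SVP moves the barrier, counted from the reactant at its lowest located minimum, by 0.4 kcal/mol, which counts as about the same, both in electronic energy in the gas phase. Here, set against B3LYP-D3(BJ)/def2-SVP, ωB97X-D/def2-SVP//B3LYP-D3(BJ)/def2-SVP moves the barrier, counted from the reactant at its lowest located minimum, by 0.2 kcal/mol, which counts as about the same, both in electronic energy in the gas phase.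

The barriers themselves come next, beginning with the level of the geometry.

Level after level on the same structures (the saddle point and the minima on both sides, from B3LYP-D3(BJ)/def2-SVP), the barrier in electronic energy above the reactant at its lowest located minimum in the gas phase reads 7.4 kcal/mol at B3LYP-D3(BJ)/def2-SVP, 7.8 kcal/mol at ωB97M-V/def2-TZVP and 7.6 kcal/mol at ωB97X-D/def2-SVP.

Now the other end of the path, where the ring has closed and the drawn charges are gone. The calculation arrives at a -49.7 kcal/mol reaction energy in electronic energy between the reactant and the product, each at its lowest located minimum at B3LYP-D3(BJ)/def2-SVP in the gas phase. The first single point brings a -53.2 kcal/mol reaction energy in electronic energy between the reactant and the product, each at its lowest located minimum at ωB97M-V/def2-TZVP//B3LYP-D3(BJ)/def2-SVP in the gas phase. The second single point brings a -56.8 kcal/mol reaction energy in electronic energy between the reactant and the product, each at its lowest located minimum at ωB97X-D/def2-SVP//B3LYP-D3(BJ)/def2-SVP in the gas phase.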